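The question is how high the barrier of the step `Cc1cc(=O)oc2cc(NC(=O)C[N@@H+:11](C3CCNCC3)[C@@:9](Oc3ccccc3)(OC(C)(C)C)[O-:1])ccc12.[c:10]1(=[O:7])cccc[nH:2]1>>N(C(C[N:11]([C@@:9]([OH:1])(Oc1ccccc1)OC(C)(C)C)C1CCNCC1)=O)c1ccc2c(cc(oc2c1)=O)C.c1[n:2][c:10]([OH:7])ccc1` stands and how long O1-H2 and N2-H2 are at the transition state.

The forecaster pictured the pyridone as a two-ended shuttle in one concerted double relay. As drawn, C9 carries O1 with a formal negative charge, a phenoxy group, a tert-butoxy group and N11. N11 carries H11 with a formal positive charge. The pyridone carries H2 on its ring nitrogen N2 and has O7 on C10, next to N2. O1-H2 and H11-O7 form, while N11-H11 and N2-H2 break. In the products O1 carries the former H2 and O7 carries the former H11.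

The forecaster reasoned that such close charge separation would be very costly in the gas phase. It reasoned that collapse to the neutral product should be strongly downhill, even after paying for what it mistook for the less favoured tautomer; in the gas phase the hydroxypyridine is slightly more stable than the pyridone. The alkoxide should be a strong base and the ammonium should be a strong acid. The forecaster expected short, strong contacts in the reactant, with N2-H2 stretched toward O1. The remaining cost should come mainly from reorganising the heavy atoms and disturbing the pyridone, and zero-point losses should lower it further. The forecaster judged the transition state to be early for so exergonic a step. H2 should then sit near the centre between N2 and O1, slightly closer to N2.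

In kind, the step is a proton relay through 2-pyridone which converts a zwitterionic tetrahedral adduct into the neutral form.

The source of the geometries and energies is OrbMol v2 (a neural network potential).

In the calculation, values are gas-phase free energy (298 K and 1 atm, low modes after Grimme), measured from the starting minimum; at the reactant end the molecules form one complex.

The step has a barrier of 4.6 kcal/mol; the blind guess of 3.0 kcal/mol for the barrier proved 1.6 kcal/mol too low. The start is one located arrangement of the partners, in one conformer, which need not be the lowest.

Now the geometry of the two protons. The reactant has N11-H11 measuring 1.05 Å in the path's first minimum and N2-H2 at 1.04 Å at the path's reactant end. H11 sits between N11 and O7 with an N11-H11 length of 1.14 Å in the transition state and H11-O7 at 1.39 Å in the transition structure.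

Wiberg bond orders are those of GFN2-xTB.

Those two bonds carry an N11-H11 bond order of 0.61 at the saddle point and an H11-O7 bond order of 0.27. Away from the protons, the heavy-atom bonds show a C9-O1 bond order of 1.12 and an O7-C10 bond order of 1.35. The remaining proton is H2, with an O1-H2 bond order of 0.56 and an N2-H2 bond order of 0.30.

On the O1 side of H2 stands O1-H2 at 1.11 Å at the saddle point; the guess of 1.28 Å for O1-H2 came out 0.17 Å too long. The other side has N2-H2 at 1.41 Å in the transition state; the guess of 1.22 Å for N2-H2 came out 0.19 Å too short. The potential was fitted to ωB97M-V in def2-TZVPD. To agree with DFT on like steps, the energy of the saddle point was lowered by three tenths of a kcal/mol.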